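As drawn, the diene `Br[C:1]([CH:6]=[CH2:5])=[CH2:7]` carries a bromine on C1, an inner carbon flanked by the methylene end C7 and by C6, which leads on to the other methylene end C5. The second reactant, `O=C[C:9](Br)=[CH2:3]`, has both a bromine and an aldehyde group on C9, while C3 is an unsubstituted methylene end. In the product `O=C[C@@:9]1(Br)[CH2:7][C:1](Br)=[CH:6][CH2:5][CH2:3]1` a ring of six carbons has closed. C5-C3 forms and C7-C9 forms. C5-C6, C1-C7 and C3-C9 each drop to a single bond, and C6-C1 rises to a double bond. C9 ends up bonded to four non-hydrogen neighbours. The transition state is exo, with the reacting atoms in a ring of six.

The forecaster reasoned that the aldehyde group pulls electron density out of the alkene and would bring the barrier down. It reasoned that the bromine on C9 should work the other way, since the bond to C7 makes C9 quaternary. A barrier somewhat above that of an unsubstituted acrolein was expected. For the reaction energy the forecaster argued that trading two pi bonds for two sigma bonds should release much energy. It thought that the quaternary centre and the lost conjugation of both bromine-bearing alkenes would trim that release somewhat.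

A convention is needed at this point: what follows is electronic energy at ωB97M-V/def2-TZVP on geometries from B3LYP-D3(BJ)/def2-SVP in the gas phase wherever nothing else is named, with each barrier counted from the separated molecules. For the saddle point the calculation finds a barrier in electronic energy above the separated molecules at ωB97M-V/def2-TZVP//B3LYP-D3(BJ)/def2-SVP in the gas phase that comes to 17.5 kcal/mol. On the height of the saddle point, the blind forecast of 19.0 kcal/mol for the barrier in electronic energy above the separated molecules at ωB97M-V/def2-TZVP//B3LYP-D3(BJ)/def2-SVP in the gas phase lies 1.5 kcal/mol over the calculated value and counts as a hit. The two sides of the equation are separated by a reaction energy of -49.9 kcal/mol in electronic energy between the separate, relaxed molecules of the two sides at ωB97M-V/def2-TZVP//B3LYP-D3(BJ)/def2-SVP in the gas phase. The blind forecast of -33.0 kcal/mol for the reaction energy in electronic energy between the separate, relaxed molecules of the two sides at ωB97M-V/def2-TZVP//B3LYP-D3(BJ)/def2-SVP in the gas phase lies 16.9 kcal/mol over the calculated value.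

The same saddle point can be quoted in other kinds of energy. With vibrational zero-point terms included, one obtains a barrier in electronic energy with zero-point energy above the separated molecules at ωB97M-V/def2-TZVP//B3LYP-D3(BJ)/def2-SVP in the gas phase that comes to 19.0 kcal/mol. The thermal step beyond that leads to a barrier in enthalpy above the separated molecules at ωB97M-V/def2-TZVP//B3LYP-D3(BJ)/def2-SVP in the gas phase that comes to 18.6 kcal/mol. The harmonic treatment yields a barrier in free energy (harmonic, 1 atm) above the separated molecules at ωB97M-V/def2-TZVP//B3LYP-D3(BJ)/def2-SVP in the gas phase that comes to 32.0 kcal/mol. Treating the low modes differently leaves a barrier in free energy (low modes after Grimme, 1 atm) above the separated molecules at ωB97M-V/def2-TZVP//B3LYP-D3(BJ)/def2-SVP in the gas phase that comes to 32.9 kcal/mol. The standard state of a free energy fixes the concentration or pressure at which every species is counted, and for dissolved species the convention is a fixed molar concentration in place of a fixed gas pressure. With that change of reference the computed value is a barrier in free energy (low modes after Grimme, 1 M) above the separated molecules at ωB97M-V/def2-TZVP//B3LYP-D3(BJ)/def2-SVP in the gas phase that comes to 31.0 kcal/mol.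

The remaining choice is the starting point of the count. The two reactants can form a complex ahead of the saddle point, and from it the climb is a barrier in electronic energy above the complex of the two partners at ωB97M-V/def2-TZVP//B3LYP-D3(BJ)/def2-SVP in the gas phase that comes to 19.1 kcal/mol. The corresponding free-energy figure is a barrier in free energy (low modes after Grimme, 1 atm) above the complex of the two partners at ωB97M-V/def2-TZVP//B3LYP-D3(BJ)/def2-SVP in the gas phase that comes to 21.9 kcal/mol.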